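Look at which groups sit on the reacting atoms in this drawing: `COC(=O)[C:6]#[N+:4][N-:7]C.C1[CH:1]=[CH:8]1>>COC(=O)[C:6]1=[N:4][N:7](C)[C@@H:8]2C[C@H:1]12`. As drawn, from left to right, this step is a 1,3-dipolar cycloaddition of a nitrile imine to an alkene. What do you find on the first molecule? C6 carries a methyl ester group, and N7 carries a methyl group. Between them stands N4 with a formal positive charge, the formal negative charge is drawn on N7, and C6-N4 is drawn as a triple bond. And the second molecule? It is cyclopropene, a three-membered carbon ring with a methylene group as its third atom. Its double bond is C1-C8, and each of these two carbons bears one hydrogen. What is new on the product side? C6-C1 forms, and N7-C8 forms. Which bonds are gone? None breaks outright, but C1-C8 drops to a single bond, and C6-N4 is drawn as a double bond. What has become of the formal charges? The product is drawn with none on N4 or N7. What stands on the right, then? You have one neutral molecule, a five-membered ring holding both nitrogens, fused to a three-membered ring through a shared carbon-carbon bond. C8 and C1 are drawn there as stereocentres. The level is B3LYP-D3(BJ)/def2-SVP in the gas phase, for geometries and harmonic frequencies too; both reaction energies are taken between the separate, relaxed molecules of the two sides, the reactant side's energy being taken off the product side's; in this class two molecules become one; free energies are for ideal gases at 298.15 K, each species at 1 atm. For this step the calculation gives a reaction energy of -95.0 kcal/mol in electronic energy and of -75.4 kcal/mol in free energy: its correction is +19.6 kcal/mol. +15.5 kcal/mol is the entropy term by itself: two freely moving molecules have become one, which trades translation and rotation for vibration; the rest of the correction, +4.1 kcal/mol, is zero-point energy and thermal enthalpy. Leaving the class aside and counting all 22,021 computed steps in which two molecules become one, none larger than 28 non-hydrogen atoms, the median of the corrections is +18.1 kcal/mol and four in five fall between +16.1 kcal/mol and +19.7 kcal/mol; for a step whose class is not counted, that gives: electronic reaction energy plus 18.1 kcal/mol, margin 2.0 kcal/mol. That count is mostly of cycloadditions, though, and a whole class of any kind can lie outside its margin, often at about 15 kcal/mol. In this one class 324 steps are counted: median correction +19.0 kcal/mol, four fifths of them between +18.1 kcal/mol and +20.4 kcal/mol; this step lies inside that range. Knowing the class sharpens the estimate: add 19.0 kcal/mol to the electronic reaction energy of a further step to reach the one in free energy, margin 1.4 kcal/mol (how far that range reaches from its median); what the margin covers is the correction's spread, not the error of a reaction energy. On this step, by the count of molecules alone, -95.0 kcal/mol plus 18.1 kcal/mol gives -76.9 kcal/mol, 1.5 kcal/mol from the computed -75.4 kcal/mol: inside the count's margin of 2.0 kcal/mol. With the class known, -95.0 kcal/mol plus 19.0 kcal/mol comes to -76.0 kcal/mol, which leaves 0.6 kcal/mol to the computed -75.4 kcal/mol, inside the class's margin of 1.4 kcal/mol; on this step the class's rule is the closer of the two.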